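`C[Si:6](C)(C)[O:8]/[CH:2]=[CH:5]\[C:4](c1ncco1)=[O:1]`

O1-Si6 forms in the reaction `C[Si:6](C)(C)[O:8]/[CH:2]=[CH:5]\[C:4](c1ncco1)=[O:1]>>C[Si:6](C)(C)[O:1]/[C:4](c1ncco1)=[CH:5]\[CH:2]=[O:8]`. O8-Si6 breaks in the same step. The step drawn here, read from left to right, is a 1,5-shift of a silyl group between the two oxygens of a silyl enol ether of a 1,3-dicarbonyl compound.

The reactant, `C[Si:6](C)(C)[O:8]/[CH:2]=[CH:5]\[C:4](=[O:1])c1ncco1`, is one neutral molecule, and every change of the step lies within it. Si6 carries three methyl groups and is bonded to O8, which is bonded on its other side to C2. C2 bears one hydrogen and is joined by a double bond to C5, which also bears one hydrogen. C5 is joined by a single bond to C4, a ketone carbon with O1 as its doubly bonded oxygen. The remaining substituent on C4 is an oxazole ring, a five-membered ring with one nitrogen and one oxygen, attached through the carbon that stands between those two ring atoms. None of the ring's bonds is among those that change. As drawn, O8 and C4 stand cis across the C5-C2 double bond.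

Beyond the two bonds to silicon, four bonds of the chain from O1 to O8 change their order. C2-O8 rises to a double bond and C4-C5 rises to a double bond, while O1-C4 drops to a single bond and C5-C2 drops to a single bond. In the product, `C[Si:6](C)(C)[O:1]/[C:4](=[CH:5]\[CH:2]=[O:8])c1ncco1`, the trimethylsilyl group stands on O1, C2 is an aldehyde carbon, and C4 bears O1 and the oxazole ring, with O1 and C2 cis across the new C4-C5 double bond.

On geometries from B3LYP-D3(BJ)/def2-SVP throughout: electronic energies in the gas phase, with barriers from the reactant at its lowest located minimum. -1.4 kcal/mol: by so much this step's barrier moves from M06-2X/def2-TZVP, 13.6 kcal/mol, to ωB97M-V/def2-TZVP, 12.2 kcal/mol. Its class, 49 steps computed alike, has a median of -1.4 kcal/mol for that change, with eight of ten from -1.9 kcal/mol to -0.8 kcal/mol: this step lies inside that span. What to allow for on a next step of this class computed alike: 0.6 kcal/mol around the barrier at M06-2X/def2-TZVP with the class's median added, as in eight of ten or more of these steps. For this step too the sum came within the allowance: 12.2 kcal/mol, 0.0 kcal/mol from its barrier at ωB97M-V/def2-TZVP.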